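Bonds to make, on the labelled reaction `COC(OC)[C:10](=[C:8]=[O:9])[C:4](C)=[O:5].C[C:1]#[CH:3]>>COC(OC)[c:10]1[c:8](=[O:9])[cH:3][c:1](C)[o:5][c:4]1C`: O5-C1 and C8-C3. As drawn, from left to right, this step is a [4+2] cycloaddition of an alpha-oxoketene with an alkyne to a 4H-pyran-4-one. In the oxoketene, C10 carries three groups: a double bond to the ketene carbon C8, which bears O9; a single bond to the acetyl carbon C4, which bears a methyl group and the carbonyl oxygen O5; and a dimethoxymethyl group. The alkyne is propyne. Its C1 carries the methyl group and is the partner of O5, while its C3 carries the terminal hydrogen and is the partner of C8. Within the oxoketene, O5-C4 drops to a single bond, C4-C10 rises to a double bond and C10-C8 drops to a single bond. Within the alkyne, the triple bond C1-C3 becomes a double bond. The product has a six-membered ring with O5 as its one ring oxygen, and O9 stands outside the ring as the carbonyl oxygen on C8. The structures are the gas-phase ones throughout, and a solvent model is laid on them in single-point calculations; as its zero a barrier has the separated molecules; the barriers told here are electronic energies, all at B3LYP-D3(BJ)/def2-SVP. For this step a barrier of 13.7 kcal/mol in the gas phase stands beside one of 14.9 kcal/mol in a conductor-like polarizable continuum model of toluene: the change of medium shifts the barrier by +1.2 kcal/mol. In the class as counted, 277 steps, this change of medium moves the barrier by +1.4 kcal/mol in the median; +0.8 kcal/mol to +1.8 kcal/mol covers eight of ten steps; this step, itself counted, lies within that span. Turning to a further step of this class, the estimate of the barrier in the conductor-like model of toluene is the value in the gas phase plus 1.4 kcal/mol, the margin being 0.6 kcal/mol, the farthest that the span runs from its median; that margin is on the change of medium alone. On the present step 13.7 kcal/mol plus 1.4 kcal/mol comes out at 15.1 kcal/mol; in the conductor-like model of toluene the calculation finds 14.9 kcal/mol; the gap, 0.2 kcal/mol, lies inside the margin; without the 1.4 kcal/mol of the rule the gap is 1.2 kcal/mol. On the same geometries the more reliable ωB97M-V/def2-TZVP gives this step a gas-phase barrier of 20.8 kcal/mol.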